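Here is the drawing, with the reacting atoms numbered: `C[Si](C)(C)C[C:6]#[N+:4][N-:5][C:1](C)=[CH2:7]>>C[Si](C)(C)C[C:6]1=[N:4][N:5]=[C:1](C)[CH2:7]1`. C6 carries a trimethylsilylmethyl group, and a methylene carbon stands between the silicon and C6. C1 carries a methyl group and, through its double bond, the bare methylene end C7. The reactant is an open chain, and its backbone runs from C6 through N4 and N5 to C1 and on to C7. C6 is triply bonded to N4, N4 bears a formal positive charge, and N5 bears a formal negative charge. N5 is singly bonded to C1. Read from the silyl side, the chain has C6 at one end and C7 at the other, and these two carbons are the pair that meet. The new carbon-carbon bond C6-C7 forms and closes the ring. In the same step C1-C7 drops to a single bond and N5-C1 rises to a double bond, while C6-N4 is drawn triple on the left of the arrow and double on the right. The product is a neutral five-membered ring with two nitrogens side by side. C7 is now a ring methylene, and both formal charges are gone. The numbers of 32 reactions of our own computing, each, as drawn, a 1,5-electrocyclisation of an N-vinyl nitrile imine, stand together on a card (a summary in numbers, counted over reactions of one class) of this reaction's class; without exception they start from a nitrile imine with a prop-1-en-2-yl group on the end nitrogen and a carbon group on the nitrile carbon or an N-vinyl nitrile imine with a group on the nitrile carbon and none on the vinyl group. All energies here are electronic, at ωB97M-V/def2-TZVP//B3LYP-D3(BJ)/def2-SVP in the gas phase, and a barrier is measured from the minimum at the reactant end of the path. With 13.7 kcal/mol as their median, eight of ten of the card's barriers fall between 13.0 kcal/mol and 14.7 kcal/mol. As an estimate for a member left out, the median of the others has a mean absolute error of 0.6 kcal/mol; for 97% of the members it lies within two kcal/mol. This reaction's own estimate, made without it, is 13.8 kcal/mol. The barrier that the calculation finds for this reaction is 13.3 kcal/mol. This reaction's barrier falls inside the span of eight of ten of the card's barriers. Estimate and calculation lie 0.5 kcal/mol apart, the estimate too high; on the mean the card errs by 0.6 kcal/mol, so this miss is about as large. At the saddle point, C6-C7 measures 2.40 Å to 2.42 Å in eight of ten of the card's reactions, 2.41 Å by the card's estimate and 2.41 Å in the calculation.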